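Student: Which way round does this pair of molecules close its ring, and how high is the barrier each way?

Tutor: Let's begin with what both ways have in common. The starting molecules are the same, `O=[C:4]=[C:6](Cl)Cl` and `CC(C)([N+](=O)[O-])[C:5]#[CH:1]`. In the molecule with chlorine, C4 is the carbonyl carbon, doubly bonded to oxygen and to C6, and C6 carries two chlorine atoms. In the alkyne, C5 and C1 are the two ends of a triple bond: C1 carries a hydrogen, and C5 carries a carbon with two methyl groups and a nitro group. Each product holds a four-membered ring with a carbonyl group, a ring carbon bearing two chlorines, and a ring double bond. Whichever way the molecules join, C6-C4 drops to a single bond, and C5-C1 becomes the double bond of the ring.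

Now the fork. The carbonyl carbon C4 has two possible partners, C5 and C1. On the substituted carbon to carbonyl carbon path, `O=[C:4]=[C:6](Cl)Cl.CC(C)([N+](=O)[O-])[C:5]#[CH:1]>>CC(C)([N+](=O)[O-])[C:5]1=[CH:1][C:6](Cl)(Cl)[C:4]1=O`, the new bonds are C4-C5 and C6-C1, and the product is `CC(C)(C1=CC(Cl)(Cl)C1=O)[N+](=O)[O-]`. On the unsubstituted carbon to carbonyl carbon path, `O=[C:4]=[C:6](Cl)Cl.CC(C)([N+](=O)[O-])[C:5]#[CH:1]>>CC(C)([N+](=O)[O-])[C:5]1=[CH:1][C:4](=O)[C:6]1(Cl)Cl`, the new bonds are C4-C1 and C6-C5, and the product is `CC(C)(C1=CC(=O)C1(Cl)Cl)[N+](=O)[O-]`. The two products have the same atoms and the same ring size, with the carbonyl group and the two chlorines changing places around the ring. When we speak of how far a bond has come, by bond order is meant the Wiberg bond order in the IAO basis, at B3LYP-D3(BJ)/def2-SVP.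

Three things are open. Do the two new bonds grow alike on each path, or does one get there ahead of the other? How high is each barrier? And do the two paths differ in the energy they release?

Start with the geometry of the substituted path. The new bonds stand at 2.85 Å for C6-C1 and 1.83 Å for C4-C5 at the transition state of the substituted carbon to carbonyl carbon path. Now turn to the path that joins C4 to C1. Here the calculation shows 2.91 Å for C6-C5 and 1.77 Å for C4-C1 at the transition state of the unsubstituted carbon to carbonyl carbon path.

How high are the two barriers? Energies enter at this point, and unless something else is named, an energy here is an electronic energy at ωB97M-V/def2-TZVP on geometries from B3LYP-D3(BJ)/def2-SVP in the gas phase and a barrier is counted from the separated molecules. For our two paths, the barrier in electronic energy above the separated molecules at ωB97M-V/def2-TZVP//B3LYP-D3(BJ)/def2-SVP in the gas phase on the unsubstituted carbon to carbonyl carbon path, 17.4 kcal/mol, and that on the substituted carbon to carbonyl carbon path, 17.5 kcal/mol, are about the same. Put as a gap, the barrier in electronic energy above the separated molecules at ωB97M-V/def2-TZVP//B3LYP-D3(BJ)/def2-SVP in the gas phase of the substituted carbon to carbonyl carbon path and that of the unsubstituted carbon to carbonyl carbon path lie 0.1 kcal/mol apart, which counts as about the same. The unsubstituted carbon to carbonyl carbon path and the substituted carbon to carbonyl carbon path lie too close to name a winner. And the energy released on closing each ring? The reaction energy in electronic energy between the separate, relaxed molecules of the two sides at ωB97M-V/def2-TZVP//B3LYP-D3(BJ)/def2-SVP in the gas phase on the unsubstituted carbon to carbonyl carbon path, -57.1 kcal/mol, and that on the substituted carbon to carbonyl carbon path, -57.7 kcal/mol, are about the same.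

What, then, can we say about the two transition states themselves? Which new bond has come further on each path? At the transition state of the substituted carbon to carbonyl carbon path, C6-C1 is less advanced than C4-C5. Likewise, at the transition state of the unsubstituted carbon to carbonyl carbon path, C4-C1 is further along than C6-C5. The real difference between the paths lies in the alkyne atom that meets C4: C5 on one path, C1 on the other. Where along the way do these saddle points stand? The transition state is early in both paths. Setting the two side by side, the two paths are about the same in the mean share of their change in bond order that the two forming bonds have made and the synchronicity, all at the transition state.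

One further look at the two barriers comes from the geometry calculations themselves: the barrier in electronic energy above the separated molecules at B3LYP-D3(BJ)/def2-SVP in the gas phase on the unsubstituted carbon to carbonyl carbon path, 10.3 kcal/mol, and that on the substituted carbon to carbonyl carbon path, 11.1 kcal/mol, are about the same.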